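Question: for the step `N(C[CH:4]=[CH2:2])(c1[c:7]cc(cc1N1CCCCC1)NCc1ccc(C(F)(F)F)cc1)C(=O)CC(C)(C)C>>CC(C)(CC(=O)N1c2c(cc(c[c:7]2[CH2:2][CH:4]C1)NCc1ccc(C(F)(F)F)cc1)N1CCCCC1)C`, which bonds change, how long is the forming bond at the saddle point, and how high does the barrier lie?

C7, the radical carbon of the arene, sits next to the ring carbon that bears the amide nitrogen. That nitrogen carries the allyl group, with C4 as the inner alkene carbon and C2 as the terminal methylene, and also an acyl group with a tert-butyl end. The piperidine ring stands on the other neighbour of the nitrogen-bearing carbon, and the benzylamino group stands meta to C7. C2-C7 forms, so a ring closes. C2-C4 falls to a single bond, and the product is drawn with the radical at C4. What happens here is an attack of an aryl radical on an allyl group that closes a six-membered ring.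

The forecaster reasoned that the aryl sigma radical was very reactive and that the addition would be strongly exothermic. It expected a long forming bond at the saddle point. The forecaster expected the tether to add a penalty to the barrier. It reasoned that the sigma orbital lay in the plane of the arene and that C2 would have to be brought into that plane. The forecaster expected the amide to twist and the allyl chain to fold, at some cost in energy.

The optimised transition state has C2-C7 measuring 2.33 Å at the saddle point, and the new bond appears in the product as C2-C7 at 1.51 Å at the product end. The blind guess of 2.31 Å for C2-C7 at the transition state was 0.02 Å too short. The alkene bond appears as C2-C4 at 1.32 Å at the path's start, C2-C4 at 1.35 Å at the saddle point and C2-C4 at 1.49 Å at the product end.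

For the energies, the zero is the reactant-side minimum, with gas-phase electronic energy. OrbMol v2 (a neural network potential) produced the coordinates and energies. The computation returns a 4.9 kcal/mol barrier for the ring closure. The blind forecast of 8.0 kcal/mol for the barrier came out 3.1 kcal/mol too high. Next comes a reaction energy of -38.4 kcal/mol between the minima at either end. The path started from a single initial conformer. The potential aims to copy ωB97M-V in def2-TZVPD.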